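The bond to be made in `COC(OC)/[C:8](=[CH:5]/[O:6][C:1](C)=O)[C:4](C)=[O:3]>>COC(OC)/[C:8]([CH:5]=[O:6])=[C:4](\C)[O:3][C:1](C)=O` is O3-C1, and the bond to be broken is O6-C1.

As drawn, from left to right, this step is a 1,5-shift of an acyl group between the two oxygens of an enol ester of a 1,3-dicarbonyl compound.

What does the reactant hold? C8 and C5 are joined by a double bond. C5 bears one hydrogen and O6, and O6 carries an acetyl group whose carbonyl carbon is C1. This part of the molecule is the enol ester. C8 bears two further carbons. One is the carbon with two methoxy groups and a hydrogen on it. The other is the ketone carbon C4, which bears a methyl group and is doubly bonded to O3.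

Which atoms link the two oxygens? The chain runs O3, C4, C8, C5, O6. C1 stands on the O6 end of this chain in the reactant and on the O3 end in the product.

What becomes of the bonds of the chain? Each of its four bonds changes its order. C4-C8 rises to a double bond. C8-C5 drops to a single bond. C5-O6 rises to a double bond. O3-C4 drops to a single bond.

Which groups stay where they are? The carbon with the two methoxy groups stays on C8, and the methyl group stays on C4. C1 keeps its methyl group and its doubly bonded oxygen, and C5 keeps its hydrogen.

What is new in the product? C5 and O6 now make up an aldehyde group on C8. C4 now bears O3 as an enol oxygen, and O3 carries the acetyl group.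

Both barriers count from the reactant at its lowest located minimum, at B3LYP-D3(BJ)/def2-SVP, with geometries and harmonic frequencies of that level, as an ideal gas at 298.15 K and 1 atm; in this class one molecule passes through the saddle point. The Gibbs free energy of activation is the electronic barrier plus the changes in zero-point energy and thermal enthalpy, plus the entropy term, which is minus the temperature times the change in entropy. This reaction's barrier: 13.2 kcal/mol in electronic energy, 15.1 kcal/mol in free energy; the correction is +1.9 kcal/mol. The entropy term alone comes to +3.0 kcal/mol: a single molecule keeps its translation and nearly all its rotation on the way to the saddle point. Over 213 counted reactions of the class: a median of +0.7 kcal/mol, -0.2 kcal/mol to +1.6 kcal/mol for four in five; here it lies over that range. For a further reaction of the class: its electronic barrier plus 0.7 kcal/mol, margin 0.9 kcal/mol: enough in at least four of five counted reactions. 13.2 kcal/mol plus 0.7 kcal/mol makes 13.9 kcal/mol; computed: 15.1 kcal/mol; the gap, 1.2 kcal/mol, lies outside the margin.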